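Which bonds change in the step `CC(=O)OC[C:9](=O)[O:8]/[CH:2]=[N:1]/C>>CC(=O)OC[C:9](=O)[N:1](C)[CH:2]=[O:8]`, and what stands at the reacting atoms on each side?

As drawn, from left to right, this step is a Mumm rearrangement.

N1-C9 is the new bond on the product side, and O8-C9 is the bond that is gone. C9 passes from O8 to N1. C2-O8 rises to a double bond, and C2-N1 drops to a single bond.

The reactant is an open chain. Its C9 is a carbonyl carbon, doubly bonded to an unlabelled oxygen and singly bonded to O8 and to a methylene carbon, and that methylene carbon carries an acetoxy group. O8 is the bridge between C9 and C2. C2 carries one hydrogen and is doubly bonded to N1, whose other partner is a methyl group.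

The product is an open-chain imide. Its N1 carries three carbons, namely C9, C2 and the methyl carbon, and it has no hydrogen. C9 is now the carbonyl carbon of the acetoxyacetyl group on N1. C2 and O8 now make up the carbonyl of a formyl group on N1, with the one hydrogen still on C2.

Electronic energies in the gas phase are used throughout; one set of geometries, optimised at B3LYP-D3(BJ)/def2-SVP, serves both levels; each reaction energy is taken between the reactant and the product, each at its lowest located minimum.

This step's reaction energy reads -19.3 kcal/mol at B3LYP-D3(BJ)/def2-SVP and -16.6 kcal/mol at ωB97M-V/def2-TZVP, a shift of +2.7 kcal/mol.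

Over 147 counted steps of this class, the shift has its median at +2.3 kcal/mol; +1.5 kcal/mol to +3.1 kcal/mol holds eight of ten; among those counted, this step lies inside that span.

Given a further step of the class, the reaction energy at ωB97M-V/def2-TZVP is estimated as the one at B3LYP-D3(BJ)/def2-SVP plus 2.3 kcal/mol; the margin is 0.8 kcal/mol (how far the span above reaches from its median); the margin is on the shift between the two levels alone, not on how accurate either level is.

On this step: -19.3 kcal/mol plus 2.3 kcal/mol gives -17.0 kcal/mol; the calculation at ωB97M-V/def2-TZVP has -16.6 kcal/mol, a gap of 0.4 kcal/mol, inside the margin.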